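I start with the drawing: `[CH:6]([c:2]1c(cc(C(=O)NCc2ccc(S(=O)(=O)C)cc2)nc1OCC)N)=[CH2:7].F[C:4](F)F>>c1(S(=O)(=O)C)ccc(cc1)CNC(=O)c1cc([c:2](c(OCC)n1)[CH:6][CH2:7][C:4](F)(F)F)N`. The forecaster thought the trifluoromethyl radical would be highly reactive and electron-poor. I pin down the class next. In kind, the step is an attack of a carbon radical at the methylene end of a vinyl arene. I read the labels one at a time. C4 is the radical carbon. C7 is the methylene carbon of the vinyl group, and C6 links C7 to the ring carbon C2. C7-C4 is the one bond that forms. C7-C6 turns into a single bond in the product.

Now I follow the forecaster's reasoning. It reasoned that the unpaired electron would land on C6 and spread into the pyridine ring through C2. It reasoned that a strong sigma bond would replace a weak pi bond, so the step should be strongly exothermic. The forecaster concluded that the transition state should come early. It judged that the amino and ethoxy groups would make the alkene fairly electron-rich. Polar charge transfer toward the radical should lower the barrier further. The forecaster thought the carboxamide and the ring nitrogen would matter less at this position. It expected the barrier to be essentially the cost of leaving the attraction between the partners and reaching that early saddle point. The forecaster inferred that the forming bond should be long there, far from its final length.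

I leave the structures there and turn to the calculation. One convention comes first: values are gas-phase electronic energy, measured from the complex of both partners. Behind energies and structures stands a neural network potential named OrbMol v2.

The first question is the height of the climb. The calculation puts the step at a barrier of 5.8 kcal/mol. The blind forecast of 3.0 kcal/mol for the barrier proved 2.8 kcal/mol too low. I note the overall energy too. For the whole step I write down a reaction energy of -40.9 kcal/mol from start to end of the path. The start is one located arrangement of the partners, in one conformer, which need not be the lowest.

Now the geometry, one bond at a time. I set the three pictures side by side. The vinyl bond shows C7-C6 at 1.33 Å at the path's reactant end, C7-C6 measuring 1.34 Å in the transition state and C7-C6 measuring 1.50 Å at the product end. I move one bond toward the ring. There the optimised structures give C6-C2 of length 1.47 Å at the path's start, C6-C2 measuring 1.46 Å in the transition state and C6-C2 measuring 1.40 Å at the product end.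

One bond remains, the one that forms. I take the product picture and the saddle point together. The computation gives C7-C4 measuring 1.51 Å at the product end of the path and C7-C4 measuring 2.55 Å in the transition state. The forecast of 2.40 Å for C7-C4 lay 0.15 Å too short. The potential was trained to match ωB97M-V with def2-TZVPD.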